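Question: follow the step `C/[N+:7]([O-:4])=[CH:3]/c1ccccc1F.C[C:5]#[C:6]C=O>>C[N:7]1[O:4][C:6](C=O)=[C:5](C)[C@@H:3]1c1ccccc1F` along its path from the reactant end to the product end, and state where its transition state lies and how its new bonds change.

Answer: the bonds change in a ring of five atoms, C3, N7, O4, C6 and C5. The step drawn here, read from left to right, is a 1,3-dipolar cycloaddition of a nitrone to an alkyne. In the nitrone, C3 carries a hydrogen and the fluorophenyl ring and stands double-bonded to N7; N7 carries the methyl group and the formal positive charge, and O4, bonded to N7, carries the formal negative charge. In the alkyne, C5 and C6 are the two ends of the triple bond; C5 carries a methyl group and C6 the aldehyde group. Two bonds form, C3-C5 and O4-C6, and each joins an end of the nitrone to an end of the alkyne. C3-N7 drops to a single bond. C5-C6 drops to a double bond. N7-O4 is drawn as a single bond on both sides. In the new ring, C3 is bonded to N7 and C5, O4 is bonded to N7 and C6, and C5-C6 is the double bond.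

Throughout, by bond order is meant the Wiberg bond order in the IAO basis, by charge the IAO charge. For this path, energies are given in electronic energy at B3LYP-D3(BJ)/def2-SVP in the gas phase and a barrier is counted from the complex of the two partners, unless something else is named.

The atoms to look at are C3 and C5 on one side and O4 and C6 on the other: once 25% of the stretch of the path in which the bonds change lies behind, the electronic energy at B3LYP-D3(BJ)/def2-SVP in the gas phase has come to 17.9 kcal/mol above the complex of the two partners; C3-C5 measures 2.30 Å (bond order 0.20), O4-C6 measures 2.31 Å (0.14). Where does the transition state lie? The transition state comes at 41% of the stretch of the path in which the bonds change. How high is the barrier there? The calculation finds a 21.2 kcal/mol barrier above the complex of the two partners, in electronic energy at B3LYP-D3(BJ)/def2-SVP in the gas phase. Beside it stands a 22.9 kcal/mol barrier above the complex of the two partners, in electronic energy at ωB97M-V/def2-TZVP//B3LYP-D3(BJ)/def2-SVP in the gas phase.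

Which of the two new bonds has come further at the transition state? At the transition state, O4-C6 is less advanced than C3-C5. How does that transition state rank between early and late? Early or late is judged here by the bond orders: on average the two forming bonds have come 36% of their way at the transition state (early under 40%, late over 60%), which makes it early; the place on the way, in per cent of the stretch, is a second measure.

In what order do C3-C5 and O4-C6 change along the path? Along the path C3-C5 changes before O4-C6. At which points does each of them reach the middle of its change? C3-C5 reaches half of its change at 45% of the stretch of the path in which the bonds change, and O4-C6 reaches half of its change at 62% of that stretch. The path runs in one stage.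

Now look again at C3-C5 and O4-C6: once 74% of the stretch of the path in which the bonds change lies behind, the electronic energy at B3LYP-D3(BJ)/def2-SVP in the gas phase has come to 5.7 kcal/mol above the complex of the two partners; C3-C5 measures 1.62 Å (bond order 0.86), O4-C6 measures 1.82 Å (0.66). The path goes on beyond the point at 74% of that stretch: the energy there is still 39.3 kcal/mol above the minimum at the product end of the path. Over the whole step, the calculation yields a reaction energy that comes to -33.6 kcal/mol between the minima at the two ends of the path, in electronic energy at B3LYP-D3(BJ)/def2-SVP in the gas phase.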